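Bonds to make and break in `CC1(O)C[C:9](C)(N)[C:5]1(O)[OH:3]>>CC(O)(C[CH:9](C)N)[C:5](O)=[O:3]`: C9-H3 forms, O3-H3 breaks, C9-C5 breaks. The steps of its class are taken from two public data sets and computed anew: those in which the same pattern of bonds between the same elements forms, breaks and changes in order.

The reactant is a cyclobutane with a substituent on every ring carbon but one. Going round the four-membered carbon ring: C9, then C5, then an unlabelled carbon bearing a methyl group and a hydroxyl group, then a methylene that closes back onto C9. C5 carries two hydroxyl groups, which makes it a geminal diol carbon; one of the two is O3 with its H3. C9 carries a methyl group and an amino group and has no hydrogen of its own as drawn. Nothing in the drawing bears a formal charge.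

Now the step. H3 leaves O3 and lands on C9, the ring neighbour of C5, and the ring bond C9-C5 breaks. C5-O3 rises to a double bond. The second hydroxyl group on C5 keeps its bonds, as do the amino group and both methyl groups. At the saddle point the reacting atoms C9, C5, O3 and H3 form a ring of four atoms.

The product is an open-chain carboxylic acid with no ring left. C5 is now the acid carbon, with O3 as its carbonyl oxygen, and it stays attached to the carbon bearing the methyl and hydroxyl groups. C9 now bears the former H3 as a new hydrogen, next to its methyl group, its amino group and the methylene.

The geometries come from B3LYP-D3(BJ)/def2-SVP; the barriers, electronic energies in the gas phase, count from the minimum at the reactant end of the path. This step's barrier reads 63.6 kcal/mol at M06-2X/def2-TZVP and 63.1 kcal/mol at ωB97M-V/def2-TZVP, a move by -0.5 kcal/mol. Among the 194 steps of its class computed alike the median move is -0.3 kcal/mol; between -1.2 kcal/mol and 0.0 kcal/mol lie eight of ten: this step lies inside that span. A small median move, -0.3 kcal/mol: what counts on a next step of this class computed alike is the allowance, 0.9 kcal/mol around the barrier at M06-2X/def2-TZVP with the median added: it held in eight of ten or more of these steps. On this step itself 63.6 kcal/mol with the median added gives 63.3 kcal/mol, 0.2 kcal/mol from the 63.1 kcal/mol at ωB97M-V/def2-TZVP: within that allowance; taken as it is, the barrier at M06-2X/def2-TZVP misses that at ωB97M-V/def2-TZVP by 0.5 kcal/mol; this step is one of the 194 steps counted.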